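Student: How close can one get to the barrier and the geometry of the transition state of this ring closure just by looking at the two drawn molecules?

Let us start with what the forecaster had in hand and what it lacked. It saw the two structures, the list of bonds that change, and the kind of energy that was asked for. It saw no computed length, no energy, no orbital. The reaction itself is `C/[N+:4]([CH2-:7])=[CH:9]/c1ccccc1.CC(=O)[C:6]#[CH:3]>>CC(=O)[C:6]1=[CH:3][CH2:7][N:4](C)[C@H:9]1c1ccccc1`, and partner A is `[CH2-:7]/[N+:4](C)=[CH:9]\c1ccccc1`, which bears N4, C7 and C9, and partner B is `[CH:3]#[C:6]C(C)=O`, which bears C3 and C6. As drawn, C7 is a methylene end with a formal negative charge, N4 carries the formal positive charge and a methyl group, and C9 bears the phenyl ring. In the other molecule C3 is the terminal alkyne carbon and C6 bears the acetyl group. Two new bonds are needed, and the product as drawn is a five-membered ring with one nitrogen in it.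

Now the reasoning. The forecaster argued that the two ends of partner A are unequal. It thought that C7 would be the stronger nucleophile, and that the phenyl ring would spread out the charge at C9. The forecaster reasoned that the acetyl group should polarise the triple bond, so that C3 would be the electrophilic end. From this pairing the forecaster expected C7-C3 to be the shorter of the two contacts at the saddle point, with C9-C6 expected to be stretched further. On the energy side, the forecaster judged that a nucleophilic dipole and an electron-poor alkyne should have a small frontier gap, so the barrier from the complex should be low. The forecaster also reasoned that long contacts and a strongly exothermic reaction should go with an early transition state.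

Then comes the calculation, taken one item at a time, geometry first. The reacting atoms form a ring of five atoms at the saddle point, which has a single imaginary frequency of 252i cm-1. For the bond at the methylene end, the optimised structure shows a C7-C3 distance of 2.34 Å at the transition state. On this length, the forecast of 2.15 Å for C7-C3 was 0.19 Å too short. The contact at the benzylic end comes out as a C9-C6 distance of 2.86 Å. The forecast of 2.45 Å for C9-C6 was 0.41 Å too short. For scale, the finished ring has a C7-C3 distance of 1.50 Å at the product end of the path and a C9-C6 distance of 1.52 Å.

How far have the bonds come at that point? A word on definitions is needed here: the bond orders are of Wiberg's kind, in the IAO basis and the charges are IAO charges, at B3LYP-D3(BJ)/def2-SVP. By that measure, C7-C3 has made 21% of its change in bond order at the transition state, and C9-C6 has made 6% of its change in bond order. In the same terms, the two forming bonds have made 13% of their change in bond order on average. As to where the saddle point lies on the path, the blind forecast that the transition state would be early holds: the saddle point is early. The shape of the path is also settled by the calculation: the path runs in two stages through a single transition state, with no minimum between them.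

The orbitals can be looked at next. The computed frontier levels leave a gap of 2.6 eV from the HOMO of partner A to the LUMO of partner B at B3LYP-D3(BJ)/def2-SVP, and the gap from the HOMO of partner B to the LUMO of partner A at B3LYP-D3(BJ)/def2-SVP, 6.4 eV, is larger than the gap from the HOMO of partner A to the LUMO of partner B at B3LYP-D3(BJ)/def2-SVP, 2.6 eV. Electron density moves along with this, and partner A has given up 0.26 e of charge at the transition state.

Finally the energies, and here a convention must be fixed: energies are given in electronic energy at ωB97M-V/def2-TZVP//B3LYP-D3(BJ)/def2-SVP in the gas phase, unless something else is named, and a barrier is counted from the complex of the two partners. Between its two ends the path spans a reaction energy of -80.0 kcal/mol in electronic energy between the minima at the two ends of the path at ωB97M-V/def2-TZVP//B3LYP-D3(BJ)/def2-SVP in the gas phase. The climb from the complex to the saddle point is a 3.4 kcal/mol barrier in electronic energy above the complex of the two partners at ωB97M-V/def2-TZVP//B3LYP-D3(BJ)/def2-SVP in the gas phase. Set against that number, the blind forecast of 7.0 kcal/mol for the barrier in electronic energy above the complex of the two partners at ωB97M-V/def2-TZVP//B3LYP-D3(BJ)/def2-SVP in the gas phase was 3.6 kcal/mol too high.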